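Student: how do I judge how high the barrier is when this alcohol gives up water, and where its transition state sits?

Here is the problem as it is set. The reaction is `C1O[C@@H]([CH2:4][OH:1])[CH2:3]1>>C1O[C@H]2[CH2:4][C@@H:3]12.[OH2:1]`. Wanted are the barrier above the reactant and the position of the transition state between the two sides. The data set of Grambow, Pattanaik and Green gives the saddle point and the energies at B97-D3/def2-mSVP: enthalpies in the gas phase, each side as the set optimised it, the molecules of a side together as one complex. Ours, at B3LYP-D3(BJ)/def2-SVP on the set's geometries, are the bond orders (Wiberg, IAO basis), the IAO charges and any energy named at that level. The set checked that the motion of the imaginary mode fits the bonds that change, and it reports no path followed down from the saddle point.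

Read the structures to begin with. The reactant `[OH:1][CH2:4][C@H]1[CH2:3]CO1` is a four-membered ring ether that carries a hydroxymethyl group. Four bonds change. O1-C4 breaks and C3-H3 breaks, while O1-H3 forms and C4-C3 forms. So water appears on the product side, and the new carbon-carbon bond closes a three-membered ring fused to the ether ring. At the transition state the reacting atoms form a ring of four atoms.

What would one expect from the structures alone? The forecaster reasoned that nothing activates the hydroxyl group as a leaving group. It reasoned that a primary carbon next to the ether-bearing ring carbon tolerates cationic character poorly. The hydrogen on C3 was thought to have no acidity. The forecaster argued that eliminations closing a three-membered ring should cost more than ordinary dehydrations of alcohols. It expected the fused bicyclic product to add to that cost. The forecaster pictured the hydroxyl group swinging from C4 toward H3, so the carbon-oxygen distance should be long. The forecaster assumed that C4 and C3 would have drawn together only in part.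

Now the height of the climb. For this step the calculation gives a barrier above the reactant that comes to 88.4 kcal/mol. Concerning the barrier, the blind forecast of 93.0 kcal/mol for the barrier came out 4.6 kcal/mol too high. Between the two sides lies a reaction energy of 31.3 kcal/mol. For the way back there remains a 57.1 kcal/mol reverse barrier above the products' complex.

Next the geometry. The optimised saddle point has lengths of 2.24 Å for C4-C3 and 1.12 Å for O1-H3 and 1.56 Å for C3-H3 and 2.18 Å for O1-C4 at the transition state. The forecast of 2.30 Å for O1-C4 came out 0.12 Å too long, which counts as a hit. For the ring-closing contact, the forecast of 2.00 Å for C4-C3 came out 0.24 Å too short.

How far has each bond come? On the carbon-carbon bond, C4-C3 stands at 33% of its change in bond order, and at the transition state, O1-C4 is further along than C4-C3. Over all four, the four forming and breaking bonds have made 55% of their change in bond order on average at the transition state, and the transition state is central.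

In short: a barrier of 88.4 kcal/mol above the reactant at B97-D3/def2-mSVP; a central transition state.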